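`O=[C:8]1[CH2:9][CH:5]=[CH:7][C@H:4](C2CCCC2)[O:2]1>>O=[C:8]=[O:2].C1CCC(/[CH:4]=[CH:7]\[CH:5]=[CH2:9])C1`

`O=[C:8]1[CH2:9][CH:5]=[CH:7][C@@H:4](c2ccncc2)[O:2]1>>O=[C:8]=[O:2].c1cc(/[CH:4]=[CH:7]\[CH:5]=[CH2:9])ccn1`

One class holds both reactions shown: taken from left to right as drawn, either one is a retro-hetero-Diels-Alder loss of carbon dioxide from a 3,6-dihydro-2-pyranone to a diene.

One group separates the two reactions: a saturated cyclopentyl ring in the cyclopentyl member, and in the 4-pyridyl member a pyridine ring joined through the carbon opposite its nitrogen. The left-hand side of each reaction holds one molecule, a six-membered ring of five carbon atoms and one oxygen atom, with a carbonyl group and a carbon-carbon double bond in the ring. The right-hand side holds two molecules, carbon dioxide and an open-chain diene. The bond changes are alike in both members. C9-C8 breaks and C4-O2 breaks, and the ring is open at two places. C8 and O2 stand in the carbon dioxide, where O2-C8 rises to a double bond. C4, C7, C5 and C9 form the chain of the diene: C7-C4 rises to a double bond, C9-C5 rises to a double bond, and C5-C7 drops to a single bond. The varied group stands directly on C4, an atom whose bonds change. On the left-hand side, C4 is the ring carbon bonded to O2. On the right-hand side, C4 is the end of the diene, and C9 is the methylene end.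

A difference of 1.0 kcal/mol or less is too close to call; above that, the lower reaction energy is the more negative or less positive one; the four numbers rest on the structures optimised at B3LYP-D3(BJ)/def2-SVP; both reaction energies are defined alike: the difference between the separate, relaxed molecules of the two sides, with the left-hand side subtracted; the four reaction energies are electronic energies, computed for the gas phase.

At M06-2X/def2-TZVP the reaction energy of the cyclopentyl member is 4.6 kcal/mol and that of the 4-pyridyl member -0.4 kcal/mol: the 4-pyridyl member is lower in reaction energy by 5.0 kcal/mol.

The cyclopentyl member's reaction energy at ωB97M-V/def2-TZVP amounts to 4.9 kcal/mol, the 4-pyridyl member's to 0.5 kcal/mol: the 4-pyridyl member is lower in reaction energy by 4.4 kcal/mol.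

Subtracting the cyclopentyl member's reaction energy from the 4-pyridyl member's gives the energy of a formal exchange: the 4-pyridyl member's reaction forwards, the cyclopentyl member's backwards.

The shifts from M06-2X/def2-TZVP to ωB97M-V/def2-TZVP are +0.3 kcal/mol (the cyclopentyl member) and +0.9 kcal/mol (the 4-pyridyl member); the difference between the two changes by 0.6 kcal/mol, from -5.0 kcal/mol to -4.4 kcal/mol.

Within the class (388 counted pairs from 307 reactions), 0.3 kcal/mol is the median size of a difference's change, 0.3 kcal/mol that of a reaction energy's shift; in eight pairs out of ten the change is 0.6 kcal/mol or less; of 273 pairs with a lower member at M06-2X/def2-TZVP, that member is still the lower at ωB97M-V/def2-TZVP in 256, the other one in none, and the call is too close in 17; this pair was itself counted for the class.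

If a further pair from the class is to be judged, the difference at ωB97M-V/def2-TZVP can be put equal to the one at M06-2X/def2-TZVP, a rule that is off by 0.6 kcal/mol or less eight times out of ten; of the 273 ranked pairs the ranking survives in 256; in this class one reaction energy alone shifts no more than a difference changes: 0.3 kcal/mol against 0.3 kcal/mol in the median; agreement between the two settings is counted; the accuracy of either level is a separate matter.

This pair: a change of 0.6 kcal/mol in the difference, within the 0.6 kcal/mol that covers eight pairs in ten; the ranking is the same both times: the 4-pyridyl member lies lower at M06-2X/def2-TZVP and at ωB97M-V/def2-TZVP.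

How often such an estimate holds was counted on some computed cases of the class; for further cases it may hold less often.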